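`O=[N+]([O-])/[C:4](=[CH:9]\CCC[CH:5]=[CH2:7])[CH:2]=[CH2:3]`

Two bonds have to form, C9-C5 and C3-C7, and none has to break outright, in the step `O=[N+]([O-])/[C:4](=[CH:9]\CCC[CH:5]=[CH2:7])[CH:2]=[CH2:3]>>O=[N+]([O-])[C:4]1=[CH:2][CH2:3][CH2:7][C@@H:5]2CCC[C@H:9]21`. Among the atoms that stay joined, C9-C4, C2-C3 and C5-C7 each drop to a single bond, and C4-C2 rises to a double bond. The step drawn here, read from left to right, is an intramolecular Diels-Alder reaction. The nitro group stands on C4, and a chain of three methylene groups links C9 to C5. The product carries a six-membered ring fused to a five-membered ring, and the nitro group remains on C4.

The saddle point and the minima on both sides were optimised at B3LYP-D3(BJ)/def2-SVP, and every other level in this discussion is a single point on those geometries. At the saddle point the two rings meet at a reacting carbon-carbon bond, and the two atoms on its carbons that lie in neither ring are on opposite sides of that bond, so the ring fusion is trans. Three questions are open. How high is this saddle point above the reactant? What does each single-point level give for it? And what becomes of the reaction energy from level to level?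

For what comes next, the level is B3LYP-D3(BJ)/def2-SVP in the gas phase, the energies are given in electronic energy and a barrier is counted from the reactant at its lowest located minimum, unless something else is named. The geometry's own level yields a barrier that comes to 19.5 kcal/mol in electronic energy above the reactant at its lowest located minimum at B3LYP-D3(BJ)/def2-SVP in the gas phase. Of the three single-point levels, the first gives a barrier that comes to 18.1 kcal/mol in electronic energy above the reactant at its lowest located minimum at PBE0-D3(BJ)/def2-TZVP//B3LYP-D3(BJ)/def2-SVP in the gas phase. The remaining two share one functional on two basis sets. The first of this pair returns a barrier that comes to 24.5 kcal/mol in electronic energy above the reactant at its lowest located minimum at ωB97X-D/6-311+G(d,p)//B3LYP-D3(BJ)/def2-SVP in the gas phase, and the second returns a barrier that comes to 25.2 kcal/mol in electronic energy above the reactant at its lowest located minimum at ωB97X-D/def2-TZVP//B3LYP-D3(BJ)/def2-SVP in the gas phase.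

Now the product side, in the same order. The geometry's own level yields a -38.4 kcal/mol reaction energy in electronic energy between the reactant and the product, each at its lowest located minimum at B3LYP-D3(BJ)/def2-SVP in the gas phase. The first single point gives a -45.1 kcal/mol reaction energy in electronic energy between the reactant and the product, each at its lowest located minimum at PBE0-D3(BJ)/def2-TZVP//B3LYP-D3(BJ)/def2-SVP in the gas phase. The pair that shares a functional returns a -42.3 kcal/mol reaction energy in electronic energy between the reactant and the product, each at its lowest located minimum at ωB97X-D/6-311+G(d,p)//B3LYP-D3(BJ)/def2-SVP in the gas phase, and then a -41.4 kcal/mol reaction energy in electronic energy between the reactant and the product, each at its lowest located minimum at ωB97X-D/def2-TZVP//B3LYP-D3(BJ)/def2-SVP in the gas phase.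

How far does each single-point barrier stand from the one at the geometry's own level? Taking the levels in the same order once more, set against B3LYP-D3(BJ)/def2-SVP, PBE0-D3(BJ)/def2-TZVP//B3LYP-D3(BJ)/def2-SVP lowers the barrier, counted from the reactant at its lowest located minimum, by 1.4 kcal/mol; both barriers are in electronic energy in the gas phase. For the next level, set against B3LYP-D3(BJ)/def2-SVP, ωB97X-D/6-311+G(d,p)//B3LYP-D3(BJ)/def2-SVP raises the barrier, counted from the reactant at its lowest located minimum, by 5.0 kcal/mol; both barriers are in electronic energy in the gas phase. And for the last of the three, set against B3LYP-D3(BJ)/def2-SVP, ωB97X-D/def2-TZVP//B3LYP-D3(BJ)/def2-SVP raises the barrier, counted from the reactant at its lowest located minimum, by 5.7 kcal/mol; both barriers are in electronic energy in the gas phase.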